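`C[B:9](C)[CH2:6][C:2](C)=[O:8]>>C[B:9](C)[O:8][C:2](C)=[CH2:6]`

`COc1ccccc1[C:2](=[O:8])[CH2:6][B:9](C)C>>COc1ccccc1[C:2]([O:8][B:9](C)C)=[CH2:6]`

Each of the two reactions drawn here, read from left to right, is a 1,3-shift of boron from carbon to oxygen in an alpha-boryl ketone.

The single change between the two: the group on C2 is methyl in the methyl member and an aryl ring in the 2-methoxyphenyl member. That ring is a benzene ring bonded to C2 through one ring carbon, and the neighbouring ring carbon carries a methoxy group; the other ring positions carry hydrogen. Everything else is shared. Each reactant is a ketone: C2 is the carbonyl carbon, double-bonded to O8, and its remaining neighbour is the methylene carbon C6. C6 carries B9, and B9 carries two methyl groups. Now the reacting atoms. In both reactions B9-O8 forms and B9-C6 breaks. C6-C2 rises to a double bond, and C2-O8 drops to a single bond. Note where the varied group sits: directly on C2, an atom that neither forms nor breaks a bond, right next to O8 and C6, the two atoms that exchange boron. Each product has a terminal methylene at C6 and a dimethylboryl group on O8, with the varied group still on C2.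

One set of geometries, from the gas phase, serves both media; electronic energy and the level B3LYP-D3(BJ)/def2-SVP apply to every barrier here; at 1.0 kcal/mol or less a gap counts as too close to call; either member's barrier starts from the reactant at its lowest located minimum.

In the gas phase the calculation gives 9.7 kcal/mol for the methyl member and 13.0 kcal/mol for the 2-methoxyphenyl member; the methyl member's is the lower by 3.3 kcal/mol.

The methyl member's barrier stands at 10.2 kcal/mol and the 2-methoxyphenyl member's at 13.7 kcal/mol in a conductor-like polarizable continuum model of toluene: the two lie 3.5 kcal/mol apart, and the methyl member has the lower barrier.

The change from the gas phase to the conductor-like model of toluene moves the methyl member's barrier by +0.5 kcal/mol and the 2-methoxyphenyl member's by +0.7 kcal/mol; the gap between the two, counted as the 2-methoxyphenyl member's barrier less the methyl member's, changes from +3.3 kcal/mol to +3.5 kcal/mol, by 0.2 kcal/mol.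

For the 30 pairs counted in this class, which 35 reactions make up, barriers move by 0.5 kcal/mol in the median, gaps by 0.3 kcal/mol, each taken without its sign; in eight of ten pairs the gap moves by 0.8 kcal/mol at most; where the gap is called in the gas phase, in 23 pairs, the order holds in the conductor-like model of toluene in 22, turns in none and is too close to call in 1; the class's count takes in this pair too.

As for a further pair of this class, the gap in the gas phase stands for the gap in the conductor-like model of toluene, give or take 0.8 kcal/mol in eight cases of ten; the barriers themselves move somewhat further: 0.5 kcal/mol in the median against 0.3 kcal/mol, less than twice as far; the 0.8 kcal/mol comes from the spread of the gaps' moves and says nothing of the error of the continuum model.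

This pair's own move of the gap, 0.2 kcal/mol, lies within the 0.8 kcal/mol that covers eight cases of ten; the pair's order holds: the methyl member has the lower barrier in the gas phase and in the conductor-like model of toluene.

How often such an estimate holds was counted on some computed cases of the class; for further cases it may hold less often.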